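`C[SiH2:5][CH2:7]/[CH:4]=[CH:9]/c1ccc(F)cc1>>C[SiH2:5][C@H:9](c1ccc(F)cc1)[CH:4]=[CH2:7]`
`C[SiH2:5][CH2:7]/[CH:4]=[CH:9]/C(F)F>>C[SiH2:5][C@@H:9](C(F)F)[CH:4]=[CH2:7]`
Taken from left to right as drawn, the one reaction is a 1,3-silyl shift of an allylsilane and so is the other. The single change between the two reactions is the group on C9: a benzene ring with a fluorine para to its point of attachment in the 4-fluorophenyl member, and a carbon bearing two fluorines and one hydrogen in the difluoromethyl member. On the left-hand side of each reaction stands an allylsilane: Si5 carries a methyl group and two hydrogens and is bonded to the methylene carbon C7, C7 is bonded to C4, and C4 and C9 share a trans double bond. On the right-hand side stands its isomer, in which C9 carries Si5, the varied group, one hydrogen and C4, and in which C4 and C7 make up a terminal vinyl unit. In both members, the right-hand side has a new bond, Si5-C9, and Si5-C7 is lost. C7-C4 rises to a double bond, and C4-C9 drops to a single bond. The varied group stands directly on C9, an atom whose bonds change, on both sides. On the left-hand side, C9 is an alkene carbon; on the right-hand side, it is a saturated carbon bonded to Si5.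

For both members the reaction energy is taken between the reactant and the product, each at its lowest located minimum, right-hand side less left-hand side; the structures of reactants and products were optimised once, at B3LYP-D3(BJ)/def2-SVP, and both levels use them; the four reaction energies are electronic energies, computed for the gas phase; reaction energies are ranked with their signs, the more negative being the lower, and not ranked at 1.0 kcal/mol or less apart. The 4-fluorophenyl member's reaction energy at M06-2X/def2-TZVP amounts to 4.9 kcal/mol, the difluoromethyl member's to 0.9 kcal/mol; the difluoromethyl member's reaction energy is the lower of the two, by 4.0 kcal/mol. The reaction energies at ωB97M-V/def2-TZVP are 4.2 kcal/mol (the 4-fluorophenyl member) and 0.9 kcal/mol (the difluoromethyl member): a difference of 3.3 kcal/mol, and the difluoromethyl member lies lower. On paper, the difluoromethyl member's reaction forwards and the 4-fluorophenyl member's backwards add up to an exchange, whose energy is the difluoromethyl member's reaction energy less the 4-fluorophenyl member's. From M06-2X/def2-TZVP to ωB97M-V/def2-TZVP, -0.7 kcal/mol is the shift of the 4-fluorophenyl member's reaction energy and 0.0 kcal/mol that of the difluoromethyl member's; the difference reads -4.0 kcal/mol at M06-2X/def2-TZVP and -3.3 kcal/mol at ωB97M-V/def2-TZVP and so changes by 0.7 kcal/mol. For this class the count runs over 245 pairs, which draw on 186 reactions: a reaction energy shifts by 0.5 kcal/mol in the median, a difference by 0.2 kcal/mol (sizes only); eight in ten differences change by 0.6 kcal/mol at most; of 123 pairs with a lower member at M06-2X/def2-TZVP, that member is still the lower at ωB97M-V/def2-TZVP in 99, the other one in none, and the call is too close in 24; this pair was itself counted. For one more pair from the class, the difference at M06-2X/def2-TZVP is kept as the estimate at ωB97M-V/def2-TZVP, with 0.6 kcal/mol either way covering eight cases out of ten; the ranking is kept in 99 of 123 ranked pairs; single reaction energies are shifted at least twice as much, 0.5 kcal/mol against 0.2 kcal/mol in the median; the 0.6 kcal/mol reflects how the differences scatter, not how accurate either level is. This pair's own difference changes by 0.7 kcal/mol between the two settings, outside the rule's 0.6 kcal/mol; the ranking is the same both times: the difluoromethyl member lies lower at M06-2X/def2-TZVP and at ωB97M-V/def2-TZVP.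

How often such an estimate holds was counted on some computed cases of the class; for further cases it may hold less often.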